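In `C=[C:4]1CC(=O)[C:1]1(O)/[CH:3]=[N:5]/O>>C=[C:4]1CC(=O)[C:1](O)=[CH:3][N:5]1O`, N5-C4 forms and C1-C4 breaks. The steps of one class all share one pattern of changing bonds between the same elements; in this step a carbon-nitrogen bond forms, a carbon-carbon bond breaks, a carbon-carbon single bond becomes a double bond and a carbon-nitrogen double bond becomes a single bond; the members are steps that start from one molecule, taken from a public data set and computed anew. Of a structure only the changing bonds, and which of them have an atom in common, decide on membership; 10 non-hydrogen atoms is the largest member's size.

Note to self on the reactant: it is a cyclobutanone, a four-membered carbon ring made of C1, C4, a methylene carbon and the carbonyl carbon. C1 has four non-hydrogen neighbours: C4, the carbonyl carbon, a hydroxyl oxygen and C3. C3 belongs to an oxime side chain: it bears one hydrogen and is double-bonded to N5, and N5 bears a hydroxyl group. C4 is the ring carbon with the exocyclic methylene double bond, and its ring neighbours are C1 and the ring methylene carbon. In the reactant, N5 reaches C4 through C3 and C1.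

Now the changes. N5-C4 forms, joining the side-chain nitrogen to the ring carbon with the exocyclic methylene. C1-C4 breaks, and that is the ring bond between the hydroxyl-bearing carbon and that same ring carbon. C1-C3 rises to a double bond, and N5-C3 drops to a single bond. At the saddle point, C1, C3, N5 and C4 form a ring of four atoms.

The product is a ring of six atoms with nitrogen in it: N5 now bears C3, C4 and its hydroxyl group, and C1 is an enol carbon, with its hydroxyl group and a double bond to C3.

Measured from the minimum at the reactant end of the path, the two barriers share one level, B3LYP-D3(BJ)/def2-SVP in the gas phase, which also gave geometries and harmonic frequencies; in this class one molecule passes through the saddle point. To the electronic barrier is added the change in zero-point energy, the energy that a molecule's vibrations keep even at absolute zero. -1.1 kcal/mol: that is the correction of this step, whose barrier is 50.0 kcal/mol in electronic energy and 48.9 kcal/mol with zero-point energy. Counted over 281 of the class's steps, the correction has a median of -2.1 kcal/mol; the middle four fifths reach from -3.2 kcal/mol to -1.4 kcal/mol; the step told here lies over that range. With 2.1 kcal/mol taken off, the electronic barrier met the barrier with zero-point energy within 1.1 kcal/mol in at least four of five counted steps; the same serves for a further step of the class. On this step the rule predicts 47.9 kcal/mol, the calculation finds 48.9 kcal/mol, 1.0 kcal/mol away, inside the margin; the margin is the greater distance from the median to an end of the range, so a step past the end nearer the median may still fall inside it.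

How often such an estimate holds was counted on some computed cases of the class; for further cases it may hold less often.

With the geometries unchanged, a better level, ωB97M-V/def2-TZVP, gives this step an electronic barrier of 58.7 kcal/mol.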